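Bonds to make in `FC(F)[C:8]#[N+:6][S-:2].CC(C)(C)[C:9]#[CH:1]>>CC(C)(C)[c:9]1[c:8](C(F)F)[n:6][s:2][cH:1]1`: C8-C9 and S2-C1. No bond on the list breaks outright: C8-N6 and C9-C1 are drawn as triple bonds on the left and as ring bonds on the right. Reading the left side: C8 carries the difluoromethyl group and is bonded to N6. N6 has the positive formal charge, and S2, bonded to it, has the negative one. In the alkyne, C9 carries the tert-butyl group and C1 the terminal hydrogen. So C8 gets joined to the carbon with the tert-butyl group, S2 to the carbon with the hydrogen, and C8, N6, S2, C1 and C9 make up a ring of five atoms.

The step drawn here, read from left to right, is a 1,3-dipolar cycloaddition of a nitrile sulfide to an alkyne.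

Note to self on where the structures come from: the saddle point and the minima on both sides were optimised at B3LYP-D3(BJ)/def2-SVP in gas phase, and every other level here is a single point on those geometries. Open questions: what does each of those other levels do to the barrier of the geometry's own level? And how high is the barrier at each one?

For the energies below, barriers are counted from the separated molecules; unless something else is named they are given in electronic energy, in the gas phase, at B3LYP-D3(BJ)/def2-SVP.

Order for these notes: the three levels that share a functional, basis set by basis set, then the remaining one. Opening the list, going from B3LYP-D3(BJ)/def2-SVP to M06-2X/6-31G(d)//B3LYP-D3(BJ)/def2-SVP, in electronic energy in the gas phase, raises the barrier, counted from the separated molecules, by 4.4 kcal/mol. With the next basis set, going from B3LYP-D3(BJ)/def2-SVP to M06-2X/6-311+G(d,p)//B3LYP-D3(BJ)/def2-SVP, in electronic energy in the gas phase, raises the barrier, counted from the separated molecules, by 6.4 kcal/mol. With the third, going from B3LYP-D3(BJ)/def2-SVP to M06-2X/def2-TZVP//B3LYP-D3(BJ)/def2-SVP, in electronic energy in the gas phase, raises the barrier, counted from the separated molecules, by 7.9 kcal/mol. For the other functional, going from B3LYP-D3(BJ)/def2-SVP to ωB97X-D/def2-TZVP//B3LYP-D3(BJ)/def2-SVP, in electronic energy in the gas phase, raises the barrier, counted from the separated molecules, by 8.0 kcal/mol.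

Now the barriers themselves, in the same order. Start at the geometry's own level, where the calculation gives a 5.9 kcal/mol barrier in electronic energy above the separated molecules at B3LYP-D3(BJ)/def2-SVP in the gas phase. The first single point brings a 10.3 kcal/mol barrier in electronic energy above the separated molecules at M06-2X/6-31G(d)//B3LYP-D3(BJ)/def2-SVP in the gas phase. Next on the list stands a 12.3 kcal/mol barrier in electronic energy above the separated molecules at M06-2X/6-311+G(d,p)//B3LYP-D3(BJ)/def2-SVP in the gas phase. The third basis set has a 13.8 kcal/mol barrier in electronic energy above the separated molecules at M06-2X/def2-TZVP//B3LYP-D3(BJ)/def2-SVP in the gas phase. The remaining level comes out with a 13.9 kcal/mol barrier in electronic energy above the separated molecules at ωB97X-D/def2-TZVP//B3LYP-D3(BJ)/def2-SVP in the gas phase.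

What about the whole step, left side against right side, at the same five levels? The geometry's own level has a reaction energy of -87.7 kcal/mol in electronic energy between the separate, relaxed molecules of the two sides at B3LYP-D3(BJ)/def2-SVP in the gas phase. The first single point brings a reaction energy of -91.7 kcal/mol in electronic energy between the separate, relaxed molecules of the two sides at M06-2X/6-31G(d)//B3LYP-D3(BJ)/def2-SVP in the gas phase. Next stands a reaction energy of -86.9 kcal/mol in electronic energy between the separate, relaxed molecules of the two sides at M06-2X/6-311+G(d,p)//B3LYP-D3(BJ)/def2-SVP in the gas phase. The third basis set has a reaction energy of -86.9 kcal/mol in electronic energy between the separate, relaxed molecules of the two sides at M06-2X/def2-TZVP//B3LYP-D3(BJ)/def2-SVP in the gas phase. The list ends with a reaction energy of -90.5 kcal/mol in electronic energy between the separate, relaxed molecules of the two sides at ωB97X-D/def2-TZVP//B3LYP-D3(BJ)/def2-SVP in the gas phase.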